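Let's start with what you can read straight off the drawing: `Br[C:1]([CH:8]=[CH2:5])=[CH2:4].Fc1ccc(C[CH:9]=[O:7])cc1>>Fc1ccc(C[C@@H:9]2[CH2:4][C:1](Br)=[CH:8][CH2:5][O:7]2)cc1`. In the first molecule, C1 carries the bromine and is double-bonded to the methylene end C4. Its neighbour C8 bears one hydrogen and is double-bonded to the other methylene end, C5. In the second molecule, C9 is the aldehyde carbon, double-bonded to O7, and beside C9 sits a methylene group carrying a phenyl ring with fluorine in the para position.

What has to change? Two bonds form, C4-C9 and C5-O7, so a ring of six atoms closes in the product. C1-C8 rises to a double bond, while C4-C1, C8-C5 and C9-O7 each drop to a single bond. Where does the bromine end up? It stays on C1, now a ring atom. The step drawn here, read from left to right, is a hetero-Diels-Alder reaction of a diene with a heterodienophile. At the saddle point the reacting atoms form a ring of six atoms, and the shape is endo.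

The saddle point and the minima on both sides were optimised at B3LYP-D3(BJ)/def2-SVP, and every other level in this case is a single point on those geometries. So you have two open questions. How high is the barrier, and how far does that number differ from level to level?

One convention before any energy: unless something else is named, an energy here is an electronic energy at B3LYP-D3(BJ)/def2-SVP in the gas phase and a barrier is counted from the separated molecules. Begin with the dispersion term. What does that term do here? In the calculation, at B3LYP-D3(BJ)/def2-SVP, in electronic energy, the D3(BJ) dispersion term lowers the barrier, counted from the separated molecules, by 9.6 kcal/mol. And the second single point? Here the calculation finds that with B3LYP-D3(BJ)/def2-SVP as the reference, ωB97X-D/def2-SVP//B3LYP-D3(BJ)/def2-SVP gives a barrier, counted from the separated molecules, that is 3.6 kcal/mol higher, in electronic energy in the gas phase.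

And the barriers themselves, in the same order? As computed, one set of structures, the saddle point and the minima on both sides as optimised at B3LYP-D3(BJ)/def2-SVP, gives a barrier in electronic energy above the separated molecules in the gas phase of 17.4 kcal/mol at B3LYP-D3(BJ)/def2-SVP, 27.0 kcal/mol at B3LYP/def2-SVP and 21.0 kcal/mol at ωB97X-D/def2-SVP.

Now look at the two ends of the path, the separate reactants and the separate product. What does the step release or cost at each level? The calculation gives a reaction energy of -29.9 kcal/mol between the separate, relaxed molecules of the two sides, in electronic energy at B3LYP-D3(BJ)/def2-SVP in the gas phase. Beside it stands a reaction energy of -23.9 kcal/mol between the separate, relaxed molecules of the two sides, in electronic energy at B3LYP/def2-SVP//B3LYP-D3(BJ)/def2-SVP in the gas phase. The third entry is a reaction energy of -35.7 kcal/mol between the separate, relaxed molecules of the two sides, in electronic energy at ωB97X-D/def2-SVP//B3LYP-D3(BJ)/def2-SVP in the gas phase.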